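`Fc1ccccc1[C:5](=[CH2:8])[N-:4][N+:1]#[C:3]c1ccccc1>>Fc1ccccc1[C:5]1=[N:4][N:1]=[C:3](c2ccccc2)[CH2:8]1`

`c1ccc([C:3]#[N+:1][N-:4][C:5](c2cccnc2)=[CH2:8])cc1>>c1ccc([C:3]2=[N:1][N:4]=[C:5](c3cccnc3)[CH2:8]2)cc1`

One class holds both reactions shown: taken from left to right as drawn, either one is a 1,5-electrocyclisation of an N-vinyl nitrile imine.

The 2-fluorophenyl member and the 3-pyridyl member share one chain of five atoms, C3, N1, N4, C5 and C8, with a phenyl ring on C3 and a methylene end at C8. On the left-hand side of each reaction this chain is open. C3 is triple-bonded to N1, which carries a formal positive charge. N4 carries a formal negative charge and has single bonds to N1 and C5, and C5 is double-bonded to C8. On the right-hand side stands a neutral ring of five atoms, with the formal charges gone.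

The right-hand side has one new bond, C3-C8, which joins the two ends of the chain. C5-C8 drops to a single bond. N4-C5 rises to a double bond. C3-N1 is drawn triple on the left-hand side and double on the right-hand side.

The one group that changes is the ring on C5, and it stands directly on that atom on both sides. C5 is one of the atoms whose bonds change. In the 2-fluorophenyl member, the ring is a benzene ring with a fluorine on the carbon next to the point of attachment. In the 3-pyridyl member, it is a pyridine ring with one ring carbon between the point of attachment and the ring nitrogen.

Neither the level nor the medium changes: each number is a reaction energy at B3LYP-D3(BJ)/def2-SVP in the gas phase; the same structures, optimised at B3LYP-D3(BJ)/def2-SVP, are used for both kinds of energy, and the harmonic frequencies come from that level; lower means more negative or less positive, and a lower member is named only where the two differ by more than 1.0 kcal/mol; one definition serves both members: right-hand side less left-hand side, taken between the reactant and the product, each at its lowest located minimum; the conditions behind a free energy are an ideal gas at 1 atm for each molecule, and 298.15 K.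

For the reaction energy in electronic energy the calculation returns -43.9 kcal/mol for the 2-fluorophenyl member and -41.9 kcal/mol for the 3-pyridyl member; the two differ by 2.0 kcal/mol, with the 2-fluorophenyl member the lower.

In free energy the reaction energy of the 2-fluorophenyl member is -40.0 kcal/mol and that of the 3-pyridyl member -38.0 kcal/mol: the 2-fluorophenyl member is lower in reaction energy by 2.0 kcal/mol.

The 3-pyridyl member's reaction energy less the 2-fluorophenyl member's equals the energy of an exchange on paper, in which the 3-pyridyl member's reaction runs forwards and the 2-fluorophenyl member's backwards.

As the kind of energy changes, the 2-fluorophenyl member's reaction energy shifts by +3.9 kcal/mol, the 3-pyridyl member's by +3.9 kcal/mol; the difference is +2.0 kcal/mol both times: unchanged to the tenth.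

For this class the count runs over 86 pairs, which draw on 59 reactions: the median shift of a reaction energy is 3.6 kcal/mol in size, the median change of a difference 0.3 kcal/mol; eight in ten differences change by 0.7 kcal/mol or less; of 54 pairs with a lower member in electronic energy, that member is still the lower in free energy in 49, the other one in none, and the call is too close in 5; this pair was itself counted.

Looking ahead to the next pair of this class, estimate the difference in free energy by the one in electronic energy; eight times out of ten the two lie within 0.7 kcal/mol; the ranking is kept in 49 of 54 ranked pairs; one reaction energy alone shifts by 3.6 kcal/mol in the median, at least double the 0.3 kcal/mol of a difference; what is measured is the change of the kind of energy, not the error of the harmonic treatment.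

The rule holds exactly here: the difference is the same to the tenth at both settings; and the 2-fluorophenyl member keeps the lower reaction energy from electronic energy to free energy.

How often such an estimate holds was counted on some computed cases of the class; for further cases it may hold less often.

With the geometries unchanged, a better level, ωB97M-V/def2-TZVP, gives electronic reaction energies of -54.5 kcal/mol for the 2-fluorophenyl member and -52.4 kcal/mol for the 3-pyridyl member.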